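I start from the drawn step: `COC(OC)/[N:9]=[CH:8]/[CH:7]=[CH:6]\[O:1][SiH:2](C)C>>COC(OC)[N:9](/[CH:8]=[CH:7]\[CH:6]=[O:1])[SiH:2](C)C`.

N9-Si2 has to form and O1-Si2 has to break. One bond made, one bond broken, and both belong to the same silicon, Si2. It carries two methyl groups and a hydrogen, and these stay on it. N9 keeps its carbon with the two methoxy groups. Now I walk the chain between the two ends: O1, C6, C7, C8, N9. Five atoms, with silicon on O1 in the reactant and on N9 in the product. The chain has to rearrange as well. C6-O1 rises to a double bond. C8-C7 rises to a double bond. N9-C8 drops to a single bond. C7-C6 drops to a single bond. That makes six bonds, each one named. The bookkeeping is done.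

As drawn, from left to right, this step is a 1,5-shift of a silyl group from oxygen to nitrogen.

I turn to the energies. The saddle point and the minima on both sides were optimised at B3LYP-D3(BJ)/def2-SVP in the gas phase. Every other level here is a single point on those geometries. So I have three questions. How high is the barrier at the geometry's own level? What does it come to at each of the other levels? Which sign does the reaction energy carry at each one?

I fix the convention now: the level is B3LYP-D3(BJ)/def2-SVP in the gas phase and the energies are given in electronic energy, unless something else is named; a barrier is counted from the reactant at its lowest located minimum.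

I begin with the geometry's own level. The calculation gives a 4.6 kcal/mol barrier in electronic energy above the reactant at its lowest located minimum at B3LYP-D3(BJ)/def2-SVP in the gas phase. The two sides of the step are separated by a reaction energy in electronic energy between the separate, relaxed molecules of the two sides at B3LYP-D3(BJ)/def2-SVP in the gas phase that comes to -1.6 kcal/mol.

I take the names in order and move to the other basis set. Next comes B3LYP-D3(BJ)/6-31G(d), where the basis set is the one part of the name that changes. Here I get a 4.7 kcal/mol barrier in electronic energy above the reactant at its lowest located minimum at B3LYP-D3(BJ)/6-31G(d)//B3LYP-D3(BJ)/def2-SVP in the gas phase. The two sides are separated by a reaction energy in electronic energy between the separate, relaxed molecules of the two sides at B3LYP-D3(BJ)/6-31G(d)//B3LYP-D3(BJ)/def2-SVP in the gas phase that comes to -1.3 kcal/mol. Set against B3LYP-D3(BJ)/def2-SVP, B3LYP-D3(BJ)/6-31G(d)//B3LYP-D3(BJ)/def2-SVP moves the barrier, counted from the reactant at its lowest located minimum, by 0.1 kcal/mol, which counts as about the same, both in electronic energy in the gas phase.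

That settles this level, and I go on. The last level has a different functional and a different basis set in its name. On the same geometries, the saddle point stands at a 6.5 kcal/mol barrier in electronic energy above the reactant at its lowest located minimum at M06-2X/def2-TZVP//B3LYP-D3(BJ)/def2-SVP in the gas phase. The two sides are separated by a reaction energy in electronic energy between the separate, relaxed molecules of the two sides at M06-2X/def2-TZVP//B3LYP-D3(BJ)/def2-SVP in the gas phase that comes to 1.3 kcal/mol. Set against B3LYP-D3(BJ)/def2-SVP, M06-2X/def2-TZVP//B3LYP-D3(BJ)/def2-SVP raises the barrier, counted from the reactant at its lowest located minimum, by 1.9 kcal/mol, both in electronic energy in the gas phase.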